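Which bonds have to be made and broken in `CC(=O)OC[S:8]C.CC(C)[C:4](=[O:6])[O:9][OH:3]>>CC(=O)OC[S@@:8](C)=[O:3].CC(C)[C:4]([OH:6])=[O:9]`? Two bonds form, S8-O3 and H3-O6, and two break, O3-H3 and O3-O9. Take that list to the drawn structures and you can follow the whole step by hand.

Start with the two partners. The sulfide `C[S:8]COC(C)=O` has S8 between a methyl group and a methylene group, and that methylene group carries the oxygen of an acetate ester. S8 has no bond to oxygen here. The peroxy acid `CC(C)[C:4](=[O:6])[O:9][OH:3]` reads as a chain: C4 bears an isopropyl group, a double bond to O6 and a single bond to O9; O9 is joined to O3; O3 holds H3.

Now follow O3, the atom that travels. What does it have on the left? Two neighbours, O9 and H3. What does it have on the right? One neighbour, S8, in the sulfoxide `CC(=O)OC[S@@:8](C)=[O:3]`. So O3 leaves the peroxy acid and arrives on sulfur without its hydrogen, and S8 keeps both of its carbon neighbours.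

Where does H3 go? It stays with the same partner and ends on O6, and the peroxy acid becomes the carboxylic acid `CC(C)[C:4](=[O:9])[OH:6]`. Look closely at that acid. O6 is now the hydroxyl oxygen and O9 the carbonyl oxygen. C4-O6 drops to a single bond, and O9-C4 rises to a double bond. The ester group, the methyl group on sulfur and the isopropyl group appear nowhere in the list of changes.

All of this belongs to one step, with one saddle point between the complex of the two partners and the products. How high is that saddle point?

Energies are electronic, at B3LYP-D3(BJ)/def2-SVP; the barrier is counted from the complex of the two partners; each number in a solvent rests on single points at the gas-phase geometries and is set against the gas phase; 0.5 kcal/mol or less counts as about the same. The calculation finds a barrier of 14.9 kcal/mol in the gas phase for this step. Acetonitrile lowers the barrier by 4.9 kcal/mol in the conductor-like model and lowers it by 3.3 kcal/mol in SMD. Toluene lowers the barrier by 2.6 kcal/mol in the conductor-like model and lowers it by 1.5 kcal/mol in SMD. In the conductor-like model the barrier comes out 2.3 kcal/mol lower in acetonitrile than in toluene. By charge is meant the IAO charge. The named atoms are S8 of the sulfide and C4, O3, O6, O9 and H3 of the peroxy acid, and the bonds that change at them are S8-O3, H3-O6, O3-H3, O3-O9, O9-C4 and C4-O6. Signs aside, the named atoms bear 0.64 e more charge at the transition state than at the reactant end of the path. In every 100 steps computed alike whose named atoms bear over 0.10 e more charge, signs aside, at the transition state, acetonitrile in the conductor-like model lowers the barrier in 62, raises it in 17 and leaves it about the same in 21: this step belongs to the 62 with the lower barrier; in SMD acetonitrile lowers this step's barrier.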